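`C/[N:9]=[C:2](/N)[C:8](=[O:1])[NH:4]O`

Bonds to sort out: N4-N9 has to be made and N4-C8 has to be broken, in this reaction: `C/[N:9]=[C:2](/N)[C:8](=[O:1])[NH:4]O>>C[N:9]([C:2](N)=[C:8]=[O:1])[NH:4]O`. A nitrogen-nitrogen bond forms, a carbon-nitrogen bond breaks, a carbon-carbon single bond becomes a double bond and a carbon-nitrogen double bond becomes a single bond: this step and the other members of its class, steps that start from one molecule, taken from a public data set and computed anew, share this pattern of bonds. For the class it counts which bonds change and which of them share an atom, nothing else in the molecule; no member has more than 9 non-hydrogen atoms.

The reactant is an open chain, an amidine joined to a hydroxamic acid group. C2 is the amidine carbon: it carries an amino group, a double bond to N9 and a single bond to the carbonyl carbon C8. N9 carries a methyl group and has no hydrogen. C8 holds O1 as its carbonyl oxygen and N4 as its amide nitrogen. N4 carries one hydrogen and a hydroxyl group. N4 and N9 are not bonded in the reactant; two atoms lie between them, C8 and C2. At the saddle point four of the five labelled atoms, N4, C8, C2 and N9, form a ring, and O1 lies outside it. New in the product are the N4-N9 bond and a ketene unit, with C2 double-bonded to C8 and C8 double-bonded to O1. C8 now bears these two atoms alone. N4 bears N9, its hydrogen and its hydroxyl group. C2-N9 drops to a single bond, and N9 now has three single bonds, to the methyl carbon, to C2 and to N4.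

The two barriers are taken from the minimum at the reactant end of the path; one level serves throughout, B3LYP-D3(BJ)/def2-SVP, for geometries and harmonic frequencies too; free energies are for an ideal gas at 1 atm, 298.15 K; in this class one molecule passes through the saddle point. The Gibbs free energy of activation is the electronic barrier plus the changes in zero-point energy and thermal enthalpy, plus the entropy term, which is minus the temperature times the change in entropy. The electronic barrier of this step, 84.3 kcal/mol, becomes 83.7 kcal/mol in free energy: the correction amounts to -0.6 kcal/mol. Among 56 steps of this class the correction runs from -2.5 kcal/mol to -0.6 kcal/mol in four cases of five, with -1.5 kcal/mol as its median; the step told here lies at the upper end of that range. With 1.5 kcal/mol taken off, the electronic barrier met the barrier in free energy within 1.0 kcal/mol in at least four of five counted steps; the same serves for a further step of the class. For this step the median correction gives 82.8 kcal/mol, the computed barrier 83.7 kcal/mol: a gap of 0.9 kcal/mol, inside the margin.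

How often such an estimate holds was counted on some computed cases of the class; for further cases it may hold less often.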